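I start with the drawing. `COC[N:9]=[N+:2]=[N-:8].C[C:4](C=O)=[CH2:7]>>COC[N:9]1[N:2]=[N:8][C@:4](C)(C=O)[CH2:7]1` is the formyl member. On one side stands the azide `COC[N:9]=[N+:2]=[N-:8]`. Its N9 carries the methoxymethyl group, N2 sits in the middle, and N8 is the bare end. On the other side stands the alkene `[CH2:7]=[C:4](C)C=O`. Its C7 is a plain methylene end with no group at all. Its C4 carries a methyl group and the formyl group.

Now the bonds. Two bonds form: N9-C7 and N8-C4. C7-C4 drops to a single bond, and so does N9-N2. N9, N2, N8, C4 and C7 make up the ring of five atoms in the product `COCN1C[C@@](C)(C=O)N=N1`.

What changes across the series? The azide stays the same. The methyl group on C4 stays the same. One group on C4 varies, and it sits directly on an atom that takes a new bond. The acetyl member brings `[CH2:7]=[C:4](C)C(C)=O`, the hydroxymethyl member brings `[CH2:7]=[C:4](C)CO`, and the methylsulfonyl member brings `[CH2:7]=[C:4](C)S(C)(=O)=O`. I sort them by the atom attached to C4. The formyl and acetyl groups attach through a carbonyl carbon. The hydroxymethyl group attaches through a saturated carbon. The methylsulfonyl group attaches through sulfur.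

What ranking comes from the structures alone? The forecaster reasoned that a carbonyl conjugated with the double bond would lower the empty orbital of the alkene and speed the addition. It thought that formyl would be the stronger acceptor and the smaller group, and that acetyl would come just above it. The forecaster argued that methylsulfonyl would withdraw mainly inductively and would activate less than the carbonyls. It expected a cost from the tetrahedral sulfur at C4, and that cost would put this member third. The hydroxymethyl group should neither conjugate nor withdraw strongly, and its alkene should have the highest barrier of the four.

I need energies now. The level is ωB97M-V/def2-TZVP//B3LYP-D3(BJ)/def2-SVP in the gas phase, the energies are given in electronic energy and a barrier is counted from the separated molecules, unless something else is named.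

For the four barriers, the blind forecast that the barriers would rise in the order the formyl member, the acetyl member, the methylsulfonyl member and the hydroxymethyl member does not hold: in rising order of the barrier in electronic energy above the separated molecules at ωB97M-V/def2-TZVP//B3LYP-D3(BJ)/def2-SVP in the gas phase: the acetyl member, 16.0 kcal/mol, and the methylsulfonyl member, 16.2 kcal/mol, about the same; the formyl member, 17.8 kcal/mol; the hydroxymethyl member, 20.0 kcal/mol. The whole spread comes to a range of 4.0 kcal/mol between the lowest and the highest value of the barrier in electronic energy above the separated molecules at ωB97M-V/def2-TZVP//B3LYP-D3(BJ)/def2-SVP in the gas phase in the series.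

Does the reaction energy go along with the barrier here? In rising order of the reaction energy in electronic energy between the separate, relaxed molecules of the two sides at ωB97M-V/def2-TZVP//B3LYP-D3(BJ)/def2-SVP in the gas phase: the hydroxymethyl member, -36.4 kcal/mol; the methylsulfonyl member, -34.1 kcal/mol; the acetyl member, -31.0 kcal/mol; the formyl member, -27.8 kcal/mol.

Among the four members, in three of the five pairs that differ in both, the lower barrier in electronic energy above the separated molecules at ωB97M-V/def2-TZVP//B3LYP-D3(BJ)/def2-SVP in the gas phase goes with the higher reaction energy between the separate, relaxed molecules of the two sides, in the other two with the lower: the two do not go one way together.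

Next I look at the saddle point itself. I take N9-C7 on its own: in rising order of the length of N9-C7 at the transition state: the formyl member, 2.02 Å, and the acetyl member, 2.04 Å, about the same; the methylsulfonyl member, 2.10 Å; the hydroxymethyl member, 2.16 Å. Now I set N8-C4 beside it, member by member. N8-C4 at the transition state of the formyl member, 2.32 Å, is longer than N9-C7, 2.02 Å, and N8-C4 at the transition state of the acetyl member, 2.29 Å, is longer than N9-C7, 2.04 Å. N8-C4 at the transition state of the methylsulfonyl member, 2.23 Å, is longer than N9-C7, 2.10 Å. The hydroxymethyl member shows lengths of 2.16 Å for N9-C7 and 2.19 Å for N8-C4 at the transition state of the hydroxymethyl member.

How evenly do the two new bonds change? By bond order is meant the Wiberg bond order in the IAO basis, at B3LYP-D3(BJ)/def2-SVP. In rising order of the synchronicity at the transition state: the formyl member, 0.80, and the acetyl member, 0.84, about the same; the methylsulfonyl member, 0.92; the hydroxymethyl member, 0.99.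

One question remains. How far along the path do these saddle points stand? The transition state is early in all four members. On average the two forming bonds stand at 35% of their change in bond order at the transition state of the formyl member, and on average the two forming bonds stand at 34% of their change in bond order at the transition state of the acetyl member. On average the two forming bonds stand at 34% of their change in bond order at the transition state of the methylsulfonyl member, and on average the two forming bonds stand at 34% of their change in bond order at the transition state of the hydroxymethyl member.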